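`C[C:2](=[CH2:4])[CH-:7][N+:6]#[C:8]CC#N`

One group changes between our two structures, and it stands on C8: a cyanomethyl group in one member, a 4-(methoxycarbonyl)phenyl group in the other. Let us put both reactions on the board, the cyanomethyl member as `C[C:2](=[CH2:4])[CH-:7][N+:6]#[C:8]CC#N>>C[C:2]1=[CH:7][N:6]=[C:8](CC#N)[CH2:4]1` and the 4-(methoxycarbonyl)phenyl member as `COC(=O)c1ccc([C:8]#[N+:6][CH-:7][C:2](C)=[CH2:4])cc1>>COC(=O)c1ccc([C:8]2=[N:6][CH:7]=[C:2](C)[CH2:4]2)cc1`. We walk along the chain of the reactant: C8 is joined to N6, N6 to C7, C7 to C2, and C2 carries the methyl group and C4 as its methylene end. The one bond drawn as new is C8-C4, and it ties the chain into a loop. The product has a five-membered ring. In the same step C2-C4 drops to a single bond, N6-C8 drops from a triple to a double bond and C7-C2 rises to a double bond. The varied group sits directly on an atom that gains a bond.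

What happens to the barrier when we swap that group? How long is the new bond at each saddle point? And where does each step end, once the ring is shut?

We begin with the energies. Unless something else is named, an energy here is an electronic energy at ωB97M-V/def2-TZVP on geometries from B3LYP-D3(BJ)/def2-SVP in the gas phase and a barrier is counted from the reactant at its lowest located minimum. In the calculation, from the 4-(methoxycarbonyl)phenyl member to the cyanomethyl member the barrier in electronic energy above the reactant at its lowest located minimum at ωB97M-V/def2-TZVP//B3LYP-D3(BJ)/def2-SVP in the gas phase goes up by 2.8 kcal/mol, from 10.4 kcal/mol to 13.2 kcal/mol.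

Now we look at each transition state in turn. For talk of how far bonds have come, by bond order is meant the Wiberg bond order in the IAO basis, at B3LYP-D3(BJ)/def2-SVP. The bond to ask about is the one with the varied group at its C8 end, C8-C4. C8-C4 at the transition state of the 4-(methoxycarbonyl)phenyl member, 2.45 Å, and that bond at the transition state of the cyanomethyl member, 2.43 Å, are about the same. Where do the two saddle points stand between reactant and product? The transition state is early in both members.

Then we go to the end of the path, with the ring closed. The optimised structures give that the reaction energy in electronic energy between the reactant and the product, each at its lowest located minimum at ωB97M-V/def2-TZVP//B3LYP-D3(BJ)/def2-SVP in the gas phase for the 4-(methoxycarbonyl)phenyl member, -51.0 kcal/mol, is lower than that for the cyanomethyl member, -48.9 kcal/mol.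

Last, back to the barrier: the calculation also has it that the barrier in electronic energy above the reactant at its lowest located minimum at B3LYP-D3(BJ)/def2-SVP in the gas phase for the 4-(methoxycarbonyl)phenyl member, 12.6 kcal/mol, is lower than that for the cyanomethyl member, 15.2 kcal/mol.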